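`[H]/N=[CH:3]\[C:1](C)=[CH:9]\C>>C[CH2:9][C:1](C)=[C:3]=N` is the first reaction, `[H]/N=[CH:8]\[CH:2]=[C:12]=[CH:7]C>>[H]/N=[CH:8]\[C@@H:7](C)[C:12]#[CH:2]` the second reaction. Of the hydrogen shift that turns an unsaturated imine into a ketenimine and the carbon shift that turns an imine-bearing allene into a terminal alkyne, which has the higher barrier, in electronic energy and in free energy, and by how much?

I read these two the way I read any scheme: left side, right side, then what moved and what stayed.

Start with the first reaction. The left side is a small open-chain imine. The nitrogen carries one hydrogen and a double bond to C3. C3 holds one hydrogen, H3, and a single bond to C1. C1 bears a methyl group and a double bond to C9, and C9 carries one hydrogen and a further methyl group. So an imine double bond and a carbon-carbon double bond stand side by side, with one single bond between them. Count the hydrogens on this molecule and there are nine: one on nitrogen, one on C3, one on C9 and three on each methyl group.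

Now the right side. H3 has left C3 and sits on C9. C9-H3 forms and C3-H3 breaks. Nothing else is attached or detached: the nitrogen keeps its hydrogen, C1 keeps its methyl group, and the methyl group on C9 stays where it was. The double bonds shift in the opposite direction to the hydrogen. C1-C3 rises to a double bond and C1-C9 drops to a single bond. What is there at the end that was not there at the start is a row of two double bonds sharing C3, one running to C1 and one running to the nitrogen. That grouping is a ketenimine, with the hydrogen still on its nitrogen. C3 ends with two neighbours, C1 and the nitrogen. C9 has become the methylene of an ethyl group, and that ethyl group shares C1 with the methyl group. The hydrogen has travelled between two atoms that are both neighbours of C1, and at the transition state the reacting atoms form a ring of four atoms: C3, C1, C9 and H3.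

Turn to the second reaction and read its left side the same way. Here too the molecule is an open-chain imine with a hydrogen on the nitrogen. The imine carbon C8 carries one hydrogen and a single bond to C2. C2 carries one hydrogen and a double bond to C12. C12 has a further double bond to C7, and C7 carries one hydrogen and a methyl group. C2, C12 and C7 make up an allene, with C12 as its middle carbon, bare of hydrogen. The count of hydrogens on this molecule is seven.

On the right side C8 has moved. C8-C2 breaks and C8-C7 forms. The imine unit, nitrogen and its hydrogen included, has travelled from one end of the allene to the other. The hydrogens stay put: C2, C7 and C8 each keep the one they had, and the methyl group stays on C7. C2-C12 rises to a triple bond and C7-C12 drops to a single bond. What is new at the end is a terminal alkyne, with the hydrogen on C2 at its tip, and a saturated carbon at C7. C7 now bears four different groups, namely the hydrogen, the methyl group, the imine carbon C8 and the alkyne carbon C12, and the drawing gives it as a stereocentre. The carbon-nitrogen double bond stands on both sides of the arrow. At the transition state the reacting atoms form a ring of four atoms: C8, C2, C12 and C7.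

Side by side, the two schemes share a shape. Each starts from one open-chain molecule with a hydrogen on nitrogen, and each ends as one molecule with the same atoms: nothing enters and nothing leaves. In each, one bond forms and one breaks, while one further bond goes up in order and another goes down. In each, a group moves between the two ends of a row of three carbons, through a ring of four atoms at the transition state.

The drawings also part ways in several places. The group on the move is a lone hydrogen in the first reaction and a carbon with its imine in the second. Two double bonds sharing one carbon are where the first reaction ends and where the second reaction begins. The imine carbon takes part in the change in both, yet it gives up a hydrogen in the first reaction and a carbon neighbour in the second. Both molecules hold five carbons and one nitrogen, with nine bonds to hydrogen on the left of the first reaction and seven on the left of the second.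

Counted over the bonds that change, one or more of the bonds that form or break in the first reaction end at a hydrogen atom, in the second reaction none does; both start from one molecule and end as one; the two are paired because their electronic barriers lie within 5.0 kcal/mol, their heavy atoms within three, they share no molecule and are not of one class.

Each barrier is counted from the minimum at the reactant end of the path; all stand at ωB97M-V/def2-TZVP on geometries from B3LYP-D3(BJ)/def2-SVP in the gas phase. Temperature 298.15 K; zero-point and thermal terms from a frequency calculation at B3LYP-D3(BJ)/def2-SVP.

Take the ketenimine from the unsaturated imine, then the alkyne from the allene.

The first reaction's barrier in kcal/mol: electronic energy 80.5; with zero-point energy 75.8; enthalpy 75.9; free energy (harmonic, 1 atm) 75.5; free energy (low modes after Grimme, 1 M) 75.6. The barrier of the second reaction, kind by kind, in kcal/mol: 84.0 (electronic energy), 80.4 (with zero-point energy), 80.5 (enthalpy), 80.7 (free energy, harmonic, 1 atm), 80.6 (free energy, low modes after Grimme, 1 M).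

From 1 atm to 1 M neither free-energy barrier moves: in each reaction one species becomes one saddle point. What is left of the last step once the standard state is set aside, about +0.2 in the first reaction and about -0.1 kcal/mol in the second, is the low modes' treatment after Grimme.

The second reaction's barrier is the higher in both: by 3.5 kcal/mol in electronic energy and by 5.0 kcal/mol in free energy (low modes after Grimme, 1 M), a gap wider by 1.5 kcal/mol. Zero-point energy gives -1.1, the step to enthalpy 0.0, the step to free energy -0.6 and the last step +0.2 kcal/mol to the first reaction's barrier less the second's: in sum -1.5 kcal/mol, from -3.5 kcal/mol in electronic energy to -5.0 kcal/mol in free energy (low modes after Grimme, 1 M); a plus raises the first reaction's barrier against the second's. Of the four steps zero-point energy moves the gap most; among pairs of this kind (a hydrogen at the changing bonds in one reaction alone; both from one molecule to one) drawn as this one is, computed alike, in which one step leads at all, it is that step in 74 of every 100. Adding zero-point energy moves the first reaction's barrier by -4.7 and the second reaction's by -3.6 kcal/mol: the first reaction's step is the lower by 1.1 kcal/mol.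

C3-H3 sits at the imine end of the chain, on the carbon that carries the nitrogen.

Above 2,500 cm-1 the first reaction has nine modes in the reactant and eight at the saddle point, the second seven and seven; in both the first count equals the number of bonds to hydrogen atoms; C3-H3, the one bond to hydrogen that breaks in the first reaction, stands beside one such mode that is missing at its saddle point; the second reaction has no bond to hydrogen that breaks and keeps every such mode.

Counting the bonds to hydrogen off both drawings and setting everything else beside them, the modes above 2,500 cm-1 move the first reaction's barrier by -4.5 and the second's by +0.9 kcal/mol: the first reaction's part is the lower by 5.4 kcal/mol; all other modes together move the first's by -0.2 and the second's by -4.5 kcal/mol.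

With a hydrogen on the move in the first reaction and a carbon on the move in the second, in this pair, as in 79 of 100 of its kind, the lower zero-point step is that of the reaction with a hydrogen among the atoms whose bonds form or break; here every pair of the kind is counted, whichever step leads, and only the two zero-point steps are compared.

The modes above 2,500 cm-1 are the stretches of the bonds to hydrogen; in the first reaction the hydrogen whose bond breaks has no such stretch at the saddle point, and that stretch's zero-point energy comes off the barrier; of the 5.4 kcal/mol that the modes above 2,500 cm-1 put between the two zero-point steps, all other modes together take back 4.3 kcal/mol.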